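Which bonds have to be made and which broken in `CCC[C:6]1=[C:4](C)[CH2:5][C:8](=[O:7])[CH2:9]1>>CCC[C:6]([C:4](C)=[CH2:5])=[CH2:9].[C-:8]#[O+:7]`?

As drawn, from left to right, this step is a cheletropic loss of carbon monoxide from a cyclic ketone to a diene.

C5-C8 and C9-C8 have to break, and these are the two bonds lost outright. No bond forms between atoms that are apart in the reactant. Four further bonds stay in place and change their order: C5-C4 rises to a double bond, C6-C9 rises to a double bond, C4-C6 drops to a single bond, and C8-O7 rises from the double bond of the ketone to a triple bond.

The reactant `CCC[C:6]1=[C:4](C)[CH2:5][C:8](=[O:7])[CH2:9]1` is a cyclic ketone with a ring of five atoms. C8, the carbonyl carbon, carries O7 and is bonded to the methylene carbons C5 and C9. C5 is bonded to C4, which bears a methyl group, and C9 is bonded to C6, which bears a propyl group. C4 and C6 share the one carbon-carbon double bond of the ring, and neither carries a hydrogen. Each bond that breaks joins C8 to a methylene carbon, and each of these methylene carbons stands directly on a carbon of the double bond. No carbon-hydrogen bond changes, and the propyl and methyl groups keep their bonds to C6 and C4.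

One molecule gives two. Of the nine carbons of the reactant, eight stay in the diene `[CH2:5]=[C:4](C)[C:6](=[CH2:9])CCC`, an open chain in which C5 and C9 are now methylene ends. C8 now bears O7 alone, in `[C-]#[O+]`.

Both barriers count from the reactant at its lowest located minimum, at B3LYP-D3(BJ)/def2-SVP in the gas phase, with geometries and harmonic frequencies of that level; in this class one molecule passes through the saddle point. Added here is the change in zero-point energy, the energy that a molecule's vibrations keep even at absolute zero. 56.7 kcal/mol in electronic energy, 54.6 kcal/mol with zero-point energy: a correction of -2.1 kcal/mol. 383 reactions of the class are counted: their median correction is -2.5 kcal/mol, and four of five run from -2.8 kcal/mol to -2.3 kcal/mol. What to try on a further reaction of the class: take off 2.5 kcal/mol, allow a margin of 0.3 kcal/mol; at least four cases in five stayed inside that. Here: 54.2 kcal/mol with the median correction, 54.6 kcal/mol by the calculation: 0.4 kcal/mol apart, outside the margin.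

How often such an estimate holds was counted on some computed cases of the class; for further cases it may hold less often.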